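`CC(=O)N(C)[C:10]1=[CH:8][CH:5]=[C:3](C)[CH2:1][S:2](=O)(=O)[CH2:7]1`

Look first at the ring and at what sits beside its two methylene carbons. You have a seven-membered ring with a sulfonyl group in it. The sulfur S2 is bonded to C1 and to C7. C7 is joined to C10, which carries a nitrogen bearing an acetyl group and a methyl group. C1 is joined to C3, which carries a methyl group. Between C3 and C10 you can see the double bonds C3-C5 and C8-C10. Here is the step as drawn: `CC(=O)N(C)[C:10]1=[CH:8][CH:5]=[C:3](C)[CH2:1][S:2](=O)(=O)[CH2:7]1>>CC(=O)N(C)[C:10](/[CH:8]=[CH:5]\[C:3](C)=[CH2:1])=[CH2:7].O=[S:2]=O`. The step drawn here, read from left to right, is a cheletropic loss of sulfur dioxide from a 2,7-dihydrothiepine 1,1-dioxide to a hexa-1,3,5-triene whose middle double bond is cis along the chain.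

Which bonds have to change? C1-S2 breaks and C7-S2 breaks. C1-C3 rises to a double bond, C5-C8 rises to a double bond and C10-C7 rises to a double bond. C3-C5 drops to a single bond and C8-C10 drops to a single bond.

What would you expect from these structures alone? The forecaster reasoned that the nitrogen lone pair could donate toward C7 as the bond to sulfur lengthened. The methyl group on C3 should be a much weaker donor toward C1. So C7-S2 was expected to stretch ahead of C1-S2. The forecaster argued that breaking two carbon-sulfur bonds would be demanding, and that sulfur dioxide would be an excellent leaving group. It concluded that the barrier would be moderate. The transition state should sit roughly midway. The whole path should run through that one transition state, with no intermediate.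

Now walk along the path. The level is B3LYP-D3(BJ)/def2-SVP in the gas phase and the energies are given in electronic energy, unless something else is named; a barrier is counted from the minimum at the reactant end of the path. By bond order is meant the Wiberg bond order in the IAO basis. Watch C1 and C7 in the calculation: at 3% of the stretch of the path in which the bonds change the electronic energy at B3LYP-D3(BJ)/def2-SVP in the gas phase is 7.3 kcal/mol above the minimum at the reactant end of the path, with C1-S2 at 1.97 Å (bond order 0.65), C7-S2 at 1.84 Å (0.72).

Where does the transition state lie? The transition state comes at 51% of the stretch of the path in which the bonds change. The blind forecast that the transition state would be central holds: the two breaking bonds have made 54% of their change in bond order at the transition state, on average: by that measure (under 40% early, over 60% late) it is central; where it lies on the way, in per cent of the stretch, is another measure.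

Do C1-S2 and C7-S2 change together or one after the other? The blind forecast that C7-S2 would change before C1-S2 along the path does not hold: along the path C1-S2 changes before C7-S2. In numbers, C1-S2 reaches half of its change at 36% of the stretch of the path in which the bonds change, and C7-S2 reaches half of its change at 60% of that stretch.

How many stages does the path have? The blind forecast that the path would run in one stage holds: the path runs in one stage.

Now look at S2 and its two carbons once more: at 76% of the stretch of the path in which the bonds change the electronic energy at B3LYP-D3(BJ)/def2-SVP in the gas phase is 15.6 kcal/mol above the minimum at the reactant end of the path, with C1-S2 at 2.72 Å (bond order 0.07), C7-S2 at 2.34 Å (0.25). At 76% of that stretch the path is not yet at its end: the energy there lies 6.4 kcal/mol above the minimum at the product end of the path. Next comes a reaction energy in electronic energy between the minima at the two ends of the path at B3LYP-D3(BJ)/def2-SVP in the gas phase that comes to 9.2 kcal/mol.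

How high is the barrier? The calculation gives a barrier in electronic energy above the minimum at the reactant end of the path at ωB97M-V/def2-TZVP//B3LYP-D3(BJ)/def2-SVP in the gas phase that comes to 34.5 kcal/mol. The path itself has a barrier in electronic energy above the minimum at the reactant end of the path at B3LYP-D3(BJ)/def2-SVP in the gas phase that comes to 18.6 kcal/mol. The blind forecast of 30.0 kcal/mol for the barrier in electronic energy above the minimum at the reactant end of the path at B3LYP-D3(BJ)/def2-SVP in the gas phase lies 11.4 kcal/mol over the calculated value. With the geometries unchanged, a better level, ωB97M-V/def2-TZVP, gives this step a reaction energy of +20.3 kcal/mol.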